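What happens to the bonds of the bridged molecule in `COC(=O)[C@@H]1C[C@@H:4]2[CH:3]=[N:8][C@@:2]1(C)[N:7]=[N:1]2>>COC(=O)[C@@H]1C[CH:4]=[CH:3][N:8]=[C:2]1C.[N:1]#[N:7]`?

The step drawn here, read from left to right, is a retro-Diels-Alder loss of dinitrogen from the bridged adduct of an azine and an alkene or allene.

The bonds that have to go are C2-N7 and N1-C4, and none has to be made between atoms that were apart. In the reactant, C2 and C4 are bridgeheads joined by three bridges of two atoms each: N7 and N1, double-bonded to each other; C3 and N8, also double-bonded; and a methylene carbon next to C4 with the ester-bearing ring carbon next to C2. C2 carries a methyl group, and C4 and C3 carry one hydrogen each. The N7 and N1 pair leaves as dinitrogen, in which N7-N1 rises to a triple bond. The other two bridges make up one six-membered ring: C2-N8 rises to a double bond, C4-C3 rises to a double bond, and C3-N8 drops to a single bond. C2 now bears its methyl group beside its double bond to N8, and C4 bears its hydrogen beside its double bond to C3.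

One level throughout, B3LYP-D3(BJ)/def2-SVP, gas phase, geometries and harmonic frequencies included; in this class one molecule passes through the saddle point; each barrier is taken from the reactant at its lowest located minimum. A barrier with zero-point energy is the electronic barrier plus the change in the energy that vibrations retain at absolute zero. This step shows 7.2 kcal/mol as electronic barrier and 5.3 kcal/mol with zero-point energy, hence a correction of -1.9 kcal/mol. Over 562 counted steps of the class: a median correction of -1.9 kcal/mol, -2.0 kcal/mol to -1.7 kcal/mol for four in five; this step's correction lies inside that range. With only the electronic barrier of a further step in hand: take off 1.9 kcal/mol, keep 0.2 kcal/mol as margin; at least four of five counted steps lay inside. Applied here the rule yields 5.3 kcal/mol, the calculation 5.3 kcal/mol; that leaves 0.0 kcal/mol, which is inside the margin.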